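Let us start with what the board shows: `Brc1ccc([C:5]#[CH:4])cc1.C[S:7][OH:2]>>C[S@@:7](/[CH:4]=[CH:5]/c1ccc(Br)cc1)=[O:2]`. On the left, C4 is the end of the alkyne and carries one hydrogen, while C5 carries the phenyl ring with bromine at its para position. In the sulfenic acid, S7 carries a methyl group and O2, and O2 carries H2. On the right, S7 is bonded to C4, the former H2 is bonded to C5, and O2 stays on S7. C5-C4 is drawn triple on the left and double on the right, and S7-O2 goes from single to double. So two bonds form, C5-H2 and C4-S7, and O2-H2 breaks.

The step drawn here, read from left to right, is a syn addition of a sulfenic acid to an alkyne over five centres, giving the vinyl sulfoxide.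

We take the saddle point and the minima on both sides as optimised at B3LYP-D3(BJ)/def2-SVP, and every other level we look at is a single point on those structures. How high is the barrier on them? What do the other levels give for this same saddle point, and how far does each stand from the geometry's own level? Unless something else is named, barriers are counted from the separated molecules and given in electronic energy, in the gas phase, at B3LYP-D3(BJ)/def2-SVP.

We begin with a barrier that comes to 9.2 kcal/mol above the separated molecules, in electronic energy at B3LYP-D3(BJ)/def2-SVP in the gas phase. Keeping the method and taking a second basis set, we write down a barrier that comes to 9.5 kcal/mol above the separated molecules, in electronic energy at B3LYP-D3(BJ)/6-31G(d)//B3LYP-D3(BJ)/def2-SVP in the gas phase. A third basis set brings us to a barrier that comes to 10.9 kcal/mol above the separated molecules, in electronic energy at B3LYP-D3(BJ)/def2-TZVP//B3LYP-D3(BJ)/def2-SVP in the gas phase. Now we go back to the first basis set and take a second functional, and the calculation gives a barrier that comes to 6.4 kcal/mol above the separated molecules, in electronic energy at PBE0-D3(BJ)/def2-SVP//B3LYP-D3(BJ)/def2-SVP in the gas phase.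

Now the other end of the path: what separates the two sides of the drawing in energy? For the geometry's own level we have a -26.4 kcal/mol reaction energy between the separate, relaxed molecules of the two sides, in electronic energy at B3LYP-D3(BJ)/def2-SVP in the gas phase. Beside it we place a -31.4 kcal/mol reaction energy between the separate, relaxed molecules of the two sides, in electronic energy at B3LYP-D3(BJ)/6-31G(d)//B3LYP-D3(BJ)/def2-SVP in the gas phase. The third entry on the board is a -32.8 kcal/mol reaction energy between the separate, relaxed molecules of the two sides, in electronic energy at B3LYP-D3(BJ)/def2-TZVP//B3LYP-D3(BJ)/def2-SVP in the gas phase. The fourth entry is a -31.0 kcal/mol reaction energy between the separate, relaxed molecules of the two sides, in electronic energy at PBE0-D3(BJ)/def2-SVP//B3LYP-D3(BJ)/def2-SVP in the gas phase.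

Back to the saddle point, where we set each barrier against the geometry's own level, taking the levels in the same order. We start with the second basis set: in electronic energy in the gas phase, the change from B3LYP-D3(BJ)/def2-SVP to B3LYP-D3(BJ)/6-31G(d)//B3LYP-D3(BJ)/def2-SVP moves the barrier, counted from the separated molecules, by 0.3 kcal/mol: the two values count as about the same. The third basis set comes next: in electronic energy in the gas phase, the change from B3LYP-D3(BJ)/def2-SVP to B3LYP-D3(BJ)/def2-TZVP//B3LYP-D3(BJ)/def2-SVP raises the barrier, counted from the separated molecules, by 1.7 kcal/mol. That leaves the second functional on our board: in electronic energy in the gas phase, the change from B3LYP-D3(BJ)/def2-SVP to PBE0-D3(BJ)/def2-SVP//B3LYP-D3(BJ)/def2-SVP lowers the barrier, counted from the separated molecules, by 2.8 kcal/mol.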